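The question is which bonds change, and between which atoms, in the step `[N-:6]=[N+:7]=[O:1].COB(OC)[C:8]#[CH:4]>>COB(OC)[c:8]1[n:6][n:7][o:1][cH:4]1`, and how the computed barrier of this step stands within its class.

The step drawn here, read from left to right, is a 1,3-dipolar cycloaddition of nitrous oxide to an alkyne.

Two bonds have to be made, O1-C4 and N6-C8, and no atom leaves the step's molecules, so none has to be broken outright. Nitrous oxide is a chain of three atoms: N6 at one end carries the formal negative charge, N7 in the middle carries the formal positive charge, and O1 stands at the other end. The alkyne has the triple bond C4-C8; C4 carries a hydrogen atom, and C8 carries a boron atom with two methoxy groups on it. Each new bond joins an end of the chain to an alkyne carbon: O1 goes to the carbon that bears hydrogen, N6 to the carbon that bears boron. The product is a five-membered ring of C8, N6, N7, O1 and C4, drawn with no formal charges. O1-N7 and N7-N6, drawn double in nitrous oxide, and C4-C8, drawn triple in the alkyne, appear there as ring bonds.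

No structure was relaxed in a solvent model: each such model acts on the gas-phase geometries as they are; each barrier stands above the separated molecules; the barriers told here are electronic energies, all at B3LYP-D3(BJ)/def2-SVP. From the gas phase to a conductor-like polarizable continuum model of acetonitrile this step's barrier goes from 22.1 kcal/mol to 24.0 kcal/mol; the shift with the change of medium is +1.9 kcal/mol. Among the steps counted for the class, 119 in all, the shifts centre on a median of +1.8 kcal/mol, with eight of ten inside +1.4 kcal/mol to +2.3 kcal/mol; this step, itself counted, lies within that span. With a further step of the class in view, the estimate of the barrier in the conductor-like model of acetonitrile is the value in the gas phase plus 1.8 kcal/mol, in most cases within 0.5 kcal/mol (so far does the span reach from its median); that margin is on the change of medium alone. Taking this step as the case, 22.1 kcal/mol plus 1.8 kcal/mol is 23.9 kcal/mol; the calculation in the conductor-like model of acetonitrile gives 24.0 kcal/mol; the two lie 0.1 kcal/mol apart, inside the margin; the barrier in the gas phase, left as it is, lies 1.9 kcal/mol from the value computed in the conductor-like model of acetonitrile.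

How often such an estimate holds was counted on some computed cases of the class; for further cases it may hold less often.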